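Which bonds have to be made and broken in `Clc1cccc([C:7]#[N+:9][O-:1])c1.CO[C:4]#[CH:2]>>CO[c:4]1[c:7](-c2cccc(Cl)c2)[n:9][o:1][cH:2]1`, and what barrier does this step have? The step drawn here, read from left to right, is a 1,3-dipolar cycloaddition of a nitrile oxide to an alkyne.

C7-C4 and O1-C2 have to be made, and no bond is drawn as broken. The molecule `[O-:1][N+:9]#[C:7]c1cccc(Cl)c1` is the nitrile oxide: C7 is triple-bonded to N9, N9 carries the formal positive charge, and O1 carries the formal negative charge. C7 also bears a phenyl ring with chlorine meta to the point of attachment. The molecule `[CH:2]#[C:4]OC` is the alkyne, with C4-C2 as its triple bond; C4 bears a methoxy group through its oxygen, and C2 is the terminal carbon with one hydrogen. The new bond C7-C4 joins the carbon bearing the aryl ring to the carbon bearing the methoxy group, and the new bond O1-C2 ends on the carbon bearing hydrogen. The product `CO[c:4]1[cH:2][o:1][n:9][c:7]1-c1cccc(Cl)c1` is an isoxazole, a five-membered ring with no formal charges, running O1, N9, C7, C4, C2. C7-N9 and C4-C2, each drawn triple in its reactant, are ring bonds there.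

A solvent model enters by single points alone, on the geometries optimised in the gas phase; each barrier stands above the separated molecules; all barriers rest on electronic energies from B3LYP-D3(BJ)/def2-SVP. This step's barrier stands at 11.0 kcal/mol in the gas phase and at 12.6 kcal/mol in a conductor-like polarizable continuum model of toluene; that makes a shift of +1.6 kcal/mol. Among the steps counted for the class, 285 in all, the shift of the barrier has +1.1 kcal/mol as its median and +0.6 kcal/mol to +1.6 kcal/mol as the span of eight in ten; this step, itself counted, lies at the upper edge of that span. Should a further step of the class come up, its barrier in the gas phase plus 1.1 kcal/mol stands for the one in the conductor-like model of toluene; the margin that goes with the estimate is 0.5 kcal/mol, the farthest that the span runs from its median; the margin is as wide as the shift scatters in the class and says nothing of a model's accuracy. Taking this step as the case, 11.0 kcal/mol plus 1.1 kcal/mol is 12.1 kcal/mol; the barrier computed in the conductor-like model of toluene is 12.6 kcal/mol, so that 0.5 kcal/mol lies between the two, inside the margin; without the 1.1 kcal/mol of the rule the gap is 1.6 kcal/mol.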